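Which ring of atoms carries the change in `C#C[CH:1]([C:8]#[CH:9])[OH:5]>>C#C[CH:1]=[C:8]=[CH:9][OH:5]`? At the saddle point the four reacting atoms C1, C8, C9 and O5 form a ring. The bonds that change in this step: a carbon-oxygen bond forms, a carbon-oxygen bond breaks, a carbon-carbon single bond becomes a double bond and a carbon-carbon triple bond becomes a double bond; the members of its class, steps that start from one molecule, drawn from two public data sets and recomputed here, share this pattern. The sorting looks at the changing bonds and at which of them share an atom, at nothing beyond in the molecule; the members hold up to 8 non-hydrogen atoms.

What is the starting molecule? It is an alcohol, `C#C[CH:1]([OH:5])[C:8]#[CH:9]`, with five carbon atoms in an unbranched chain and one oxygen atom. The carbon at the middle of the chain, C1, bears O5 as a hydroxyl group, one hydrogen and two ethynyl groups. One of these groups is built from C8 and C9: C8 is joined to C1 by a single bond and to C9 by a triple bond, and C9 ends the chain with one hydrogen.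

Which bonds change between these atoms? O5-C1 breaks and O5-C9 forms, and the hydroxyl group stands on the other end of the three-carbon stretch C1, C8, C9. C8-C9 drops to a double bond, and C1-C8 rises to a double bond.

What is new in the product, `C#C[CH:1]=[C:8]=[CH:9][OH:5]`? C8 now stands between two double bonds. C9 bears the hydroxyl group and one hydrogen, and C1 bears one hydrogen and an ethynyl group.

The two barriers are taken from the minimum at the reactant end of the path; one level serves throughout, B3LYP-D3(BJ)/def2-SVP in the gas phase, for geometries and harmonic frequencies too; in this class one molecule passes through the saddle point. Zero-point energy is what a molecule's vibrations keep at absolute zero; a barrier takes in its change from starting point to saddle point. This step's barrier: 64.6 kcal/mol in electronic energy, 62.9 kcal/mol with zero-point energy; the correction is -1.7 kcal/mol. Four in five of 33 counted steps of the class show a correction from -2.1 kcal/mol to -1.5 kcal/mol, median -1.7 kcal/mol; this step's correction lies inside that range. To estimate a further step of this class, take 1.7 kcal/mol off its electronic barrier and expect to be within 0.4 kcal/mol, as for at least four in five counted steps. Checked on this step itself: 62.9 kcal/mol from the rule, 62.9 kcal/mol from the calculation, a distance of 0.0 kcal/mol, inside the margin.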